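`C[C:1]1=[CH:8]C[CH:2]=[CH:3]1.FC(F)(F)[CH:9]=[O:5]>>C[C:1]1=[CH:3][C@H:2]2C[C@@H:8]1[O:5][C@H:9]2C(F)(F)F`

`C[C:1]1=[CH:8]C[CH:2]=[CH:3]1.C[CH:9]=[O:5]>>C[C:1]1=[CH:3][C@@H:2]2C[C@H:8]1[O:5][C@@H:9]2C`

As drawn, from left to right, either reaction is a hetero-Diels-Alder reaction of a diene with a heterodienophile.

Both members share one diene, methylcyclopentadiene: a five-membered carbon ring with the double bonds C1-C8 and C2-C3, a methyl group on C1, a bond from C1 to C3, and an unlabelled methylene carbon between C2 and C8. The partner is an aldehyde with a double bond between C9 and O5: trifluoroacetaldehyde in the trifluoromethyl member, acetaldehyde in the methyl member. The bond changes are the same in both. C2-C9 forms and C8-O5 forms, joining the diene's end carbons to the carbon and the oxygen of the aldehyde. No bond breaks. C9-O5 drops to a single bond, as do C1-C8 and C2-C3, and C3-C1 rises to a double bond. The one group that is changed sits directly on C9, an atom of the new bond C2-C9: a trifluoromethyl group in the trifluoromethyl member, a methyl group in the methyl member. Each product is a bridged bicycle, built on a six-membered ring of C1, C3, C2, C9, O5 and C8, with the methylene carbon spanning C2 and C8. The changed group stays on C9, next to O5.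

The barriers are given in electronic energy, in the gas phase; a barrier means, for both members, the height above the separated molecules; no structure is optimised anew for either level: the geometries are those of B3LYP-D3(BJ)/def2-SVP; which barrier is the lower is said only for gaps over 1.0 kcal/mol. At M06-2X/def2-TZVP one finds a barrier of 10.5 kcal/mol for the trifluoromethyl member and of 22.5 kcal/mol for the methyl member: the trifluoromethyl member has the lower barrier, by 12.0 kcal/mol. The barriers at ωB97M-V/def2-TZVP are 10.0 kcal/mol for the trifluoromethyl member and 21.9 kcal/mol for the methyl member, a gap of 11.9 kcal/mol with the trifluoromethyl member as the lower. With the change of level the trifluoromethyl member's barrier moves by -0.5 kcal/mol and the methyl member's by -0.6 kcal/mol; the gap between the two, counted as the methyl member's barrier less the trifluoromethyl member's, changes from +12.0 kcal/mol to +11.9 kcal/mol, by 0.1 kcal/mol. Over 527 counted pairs, made of 530 reactions of this class, a barrier's move has a median size of 0.5 kcal/mol, a gap's move one of 0.2 kcal/mol, and eight of ten gaps move by no more than 0.4 kcal/mol; the order that is called at M06-2X/def2-TZVP, in 379 pairs, stands at ωB97M-V/def2-TZVP in 361, is turned round in none and is too close to call in 18; the count takes in this pair too. Where a further pair of the class comes in, the gap at ωB97M-V/def2-TZVP is estimated as the gap at M06-2X/def2-TZVP, plus or minus 0.4 kcal/mol in eight cases of ten; a single barrier is another matter: its median move, 0.5 kcal/mol, is at least twice the gap's, 0.2 kcal/mol; the 0.4 kcal/mol comes from the spread of the gaps' moves and says nothing of the error of either level. With 0.1 kcal/mol, the move of this pair's gap lies within the allowance of 0.4 kcal/mol; the trifluoromethyl member has the lower barrier at M06-2X/def2-TZVP and at ωB97M-V/def2-TZVP alike: the order holds.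

How often such an estimate holds was counted on some computed cases of the class; for further cases it may hold less often.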